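The forecast started from the drawn structures, the bonds that change, the level and the medium, and it had no number from the calculation to lean on. The step as drawn is `CO[C:4](=O)[C@:6]1(C)[CH:2]=[CH:9][C:7](c2ccc(F)cc2)=[CH:3]1>>CO[C:4](=O)[C@@H:3]1[C:6](C)=[CH:2][CH:9]=[C:7]1c1ccc(F)cc1`. The reactant contains a five-membered ring. In the reactant, C6 is the saturated ring carbon, and it carries the methyl group and the ester group, whose carbonyl carbon is C4. The aryl group stands on C7, and the bonds C9-C2 and C3-C7 are drawn double. In the product, C3 is the saturated ring carbon and carries the ester group and a hydrogen, while C6-C2 and C7-C9 are drawn double. The methyl group and the aryl group stay on their ring carbons. The bond C4-C6 breaks and the bond C4-C3 forms. The step drawn here, read from left to right, is a [1,5]-sigmatropic shift of an acyl group around a cyclopentadiene ring.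

The forecaster reasoned that the ester carbon could bridge the two ring carbons through its pi system. The forecaster expected this bridging to lower the barrier relative to a methyl migration. It reasoned that the methyl group on C6 and the aryl group on C7 would push the barrier a little above the easiest carbonyl migrations. The forecaster reasoned that the shift was symmetric in nature, so the transition state should be central. The forecaster pictured C4 about equally far from the carbon it leaves and the carbon it joins. The forecaster expected C4-C6 to be slightly shorter than C4-C3 at the transition state, with both partial bonds long.

What follows is electronic energy at ωB97X-D/def2-SVP on geometries from B3LYP-D3(BJ)/def2-SVP in the gas phase wherever nothing else is named, with each barrier counted from the minimum at the reactant end of the path. The reactant reaches the transition state over a barrier of 28.3 kcal/mol in electronic energy above the minimum at the reactant end of the path at ωB97X-D/def2-SVP//B3LYP-D3(BJ)/def2-SVP in the gas phase. The blind forecast of 26.0 kcal/mol for the barrier in electronic energy above the minimum at the reactant end of the path at ωB97X-D/def2-SVP//B3LYP-D3(BJ)/def2-SVP in the gas phase lies 2.3 kcal/mol under the calculated value. Between the same two minima the calculation has a -4.9 kcal/mol reaction energy in electronic energy between the minima at the two ends of the path at ωB97X-D/def2-SVP//B3LYP-D3(BJ)/def2-SVP in the gas phase.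

The next question concerns the two partial bonds. The calculation follows the bond that breaks from C4-C6 measuring 1.53 Å at the reactant end of the path to C4-C6 measuring 1.86 Å at the transition state. The forecast of 2.12 Å for C4-C6 is 0.26 Å longer than the calculated value. The bond that forms comes to rest with C4-C3 measuring 1.52 Å at the product end of the path, and the optimised structure of the transition state has C4-C3 measuring 1.86 Å at the transition state. The forecast of 2.18 Å for C4-C3 is 0.32 Å longer than the calculated value. C4-C3 at the transition state, 1.86 Å, and C4-C6, 1.86 Å, are about the same.

The bond orders are of Wiberg's kind, in the IAO basis and the charges are IAO charges, at B3LYP-D3(BJ)/def2-SVP. Around the ring the calculation has a bond order of 1.28 for C6-C2 at the transition state and a bond order of 1.35 for C7-C9. Next to them stand a bond order of 1.31 for C3-C7 and a bond order of 1.49 for C9-C2. On the migrating carbon, the calculation places 0.52 e on C4 at the reactant end of the path and 0.51 e on C4 at the transition state. The ring carbon it leaves has -0.01 e on C6 at the reactant end of the path and 0.01 e on C6 at the transition state.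

How do the bonds change along the path? Along the path the bonds change in one stage, and along the path C4-C6 and C4-C3 change together. The partial bonds to the ester carbon have a bond order of 0.44 for C4-C3 at the transition state and a bond order of 0.46 for C4-C6. C4-C3 stands at 46% of its change in bond order, and C4-C6 stands at 51% of its change in bond order. The two forming and breaking bonds have made 49% of their change in bond order on average. The blind forecast that the transition state would be central holds: the saddle point is central.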